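As drawn, the reactants are `N[OH:7]` and `[H]/N=[CH:6]\N`. In the first, O7 carries H7 and an amino group. In the second, C6 carries H6, an amino group and a double bond to an imine nitrogen. The labelled reaction is `N[OH:7].[H]/N=[CH:6]\N>>[H][H].[H]/N=[C:6](\N)[O:7]N`. Two bonds break, C6-H6 and O7-H7, and two new bonds appear, O7-C6 and H7-H6. The products are `[H][H]` and `[H]/N=[C:6](\N)[O:7]N`, in which the aminooxy group stands on C6 where H6 stood. The four reacting atoms form a ring of four atoms at the transition state.

The forecaster reasoned that an exchange of two single bonds within so small a ring should be costly, since orbital overlap would be poor. It reasoned that the two nitrogens on C6 would make H6 somewhat hydride-like and that H7 would leave as a proton-like hydrogen. The forecaster thought that this pairing would help the barrier only to a limited degree. For the saddle point, the forecaster expected O7-H7 to be further along than C6-H6, because H7 was thought to be light, polar in its bond and drawn toward H6, while the bond from carbon to hydrogen was mistakenly taken to be stiffer, though the bond from oxygen to hydrogen is in fact the stiffer one. Its two guessed distances were chosen to express that same ranking.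

Bond orders (Wiberg, IAO basis) and IAO charges are ours, at B3LYP-D3(BJ)/def2-SVP on the geometries of the RGD1 data set. The saddle point and the energies are that set's own: electronic energies at B3LYP-D3/TZVP in the gas phase, each side as the set optimised it, each molecule on its own. The set assigned the saddle point to this reaction with a trained classifier, and it reports no path followed from it at a DFT level.

The geometry comes next. The optimised saddle point has lengths of 1.05 Å for H7-H6 and 1.72 Å for O7-C6 and 1.61 Å for C6-H6 and 1.20 Å for O7-H7 at the transition state. For the breaking bond at carbon, the forecast of 1.40 Å for C6-H6 came out 0.21 Å too short. The forecast of 1.30 Å for O7-H7 came out 0.10 Å too long, which counts as a hit.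

How far has each bond changed in this one picture? On the two breaking bonds: C6-H6 stands at 66% of its change in bond order, and O7-H7 stands at 50% of its change in bond order. Regarding their ranking, the blind forecast that O7-H7 would be further along than C6-H6 at the transition state has the numbers leaning against it: they put C6-H6 ahead, though not by enough on every measure for a firm call. On the two forming bonds: O7-C6 stands at 54% of its change in bond order at the transition state, and H7-H6 stands at 36% of its change in bond order. Two rankings are given by the calculation. C6-H6 is further along than H7-H6 at the transition state. At the transition state, O7-C6 and O7-H7 are about equally far along. As to the whole ring, on average the four forming and breaking bonds stand at 52% of their change in bond order at the transition state, and the saddle point is central.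

The energies remain. The calculation finds a barrier above the separate reactants that comes to 79.1 kcal/mol. Against this value, the blind forecast of 75.0 kcal/mol for the barrier came out 4.1 kcal/mol too low. The two sides are separated by a 13.1 kcal/mol reaction energy. For the back reaction, in which the hydrogen molecule adds again, the computed figure is a 66.0 kcal/mol reverse barrier above the separate products.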